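At the reactant end of the path, before any bond has started to change, the molecule is the one on the left of this reaction: `Fc1c(F)c(F)c([C:7]2=[CH:1][CH:2]=[CH:3][C@@H:4]2[SiH3:5])c(F)c1F>>Fc1c(F)c(F)c([C@@:7]2([SiH3:5])[CH:1]=[CH:2][CH:3]=[CH:4]2)c(F)c1F`. The step drawn here, read from left to right, is a [1,5]-sigmatropic shift of a silyl group around a cyclopentadiene ring.

Its ring holds five carbon atoms. Two double bonds are drawn in it, C7 to C1 and C2 to C3, and these are linked by the single bond between C1 and C2. C3 is joined by a single bond to C4, and C4 by a single bond to C7, which closes the ring. C1, C2 and C3 each carry one hydrogen atom. C4 is the one saturated carbon of the ring: it bears a hydrogen atom and the silyl group, bound through Si5, with three hydrogen atoms on the silicon. C7, directly next to C4, carries no hydrogen. Its substituent is a pentafluorophenyl group, a benzene ring joined to C7 through one carbon and bearing fluorine on each of the other five, including the two positions flanking that carbon. The silyl group and the pentafluorophenyl group stand on neighbouring ring carbons.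

Read from the two structures, the change at silicon concerns two bonds. Si5-C7 forms, and Si5-C4 breaks. The silicon atom keeps its three hydrogen atoms, and the group moves between two carbons that are bonded to each other. Within the ring the double bonds change places. C4-C3 rises to a double bond and C1-C2 rises to a double bond, and C7-C1 drops to a single bond and C2-C3 drops to a single bond. No carbon-carbon bond of the ring forms or breaks, and the pentafluorophenyl group stays on C7.

The right side of the reaction, `Fc1c(F)c(F)c([C:7]2([SiH3:5])[CH:1]=[CH:2][CH:3]=[CH:4]2)c(F)c1F`, again has a cyclopentadiene ring. Its saturated ring carbon is now C7, which bears both the silyl group and the pentafluorophenyl group and is bound to C1 and C4 by single bonds. C4 has kept its hydrogen atom and has lost the silyl group; it is now a doubly bonded carbon, with C3 as its partner. The double bonds of the product run C1 to C2 and C3 to C4, joined by the single bond between C2 and C3.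

Energies are electronic, at B3LYP-D3(BJ)/def2-SVP in the gas phase, counted from the minimum at the reactant end of the path; how far a bond has come means the share made of its change in Wiberg bond order between the path's two ends. The barrier comes to 17.7 kcal/mol, the reaction energy to +8.9 kcal/mol. The saddle point has Si5-C7 at 2.15 Å (bond order 0.45) and Si5-C4 at 2.23 Å (bond order 0.36). On the mean the two forming and breaking bonds have come 59% of their way at the saddle point; the 152 steps of its class computed alike show a median of 51%, eight of ten between 49% and 54%: this step lies over the upper end of that span. Cut in two at their median reaction energy, +1.4 kcal/mol, these steps part so: the half with the lower reaction energies has its saddle points at a median of 50%, the other half at 52%: in this class the bonds have come less far at the saddle points of the steps with the lower reaction energies; this step is of the half with the higher reaction energies. Beside two other classes computed alike, from the most downhill on, each with its median reaction energy and the median of how far the bonds have come at its saddle points: 118 steps of the kind a 1,3-dipolar cycloaddition of a nitrile oxide to an alkyne: -76.2 kcal/mol, 18%; 657 steps of the kind a 1,3-dipolar cycloaddition of a diazo compound to an alkene: -23.3 kcal/mol, 34%; this step's own class, 152 steps: +1.4 kcal/mol, 51%. A next step of this step's class has 3 points to allow for around the class's median: eight of ten or more of its steps keep within that; less far the lower that next step's reaction energy. At the more reliable ωB97M-V/def2-TZVP the median reaction energy for the 1,3-dipolar cycloaddition of a diazo compound to an alkene would be about -31 kcal/mol in place of -23.3 kcal/mol.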